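How high is the barrier of this step, and how far does that number differ from level to level on the same structures?

The chain in `C/[CH:2]=[CH:7]/[CH:6]=[CH2:4]` carries a methyl group on C2 and ends in an unsubstituted methylene at C4. In `c1coc(C[CH:3]=[O:5])c1`, C3 is an aldehyde carbon, double-bonded to O5, and it bears a methylene group joined to a furan ring. The reaction as drawn is `C/[CH:2]=[CH:7]/[CH:6]=[CH2:4].c1coc(C[CH:3]=[O:5])c1>>C[C@H:2]1[CH:7]=[CH:6][CH2:4][C@@H:3](Cc2ccco2)[O:5]1`. As drawn, from left to right, this step is a hetero-Diels-Alder reaction of a diene with a heterodienophile.

C4-C3 forms and C2-O5 forms, and the product `C[C@H:2]1[CH:7]=[CH:6][CH2:4][C@@H:3](Cc2ccco2)[O:5]1` has a ring of six atoms, with the methyl group on C2 and the methylene group with its furan on C3. C3-O5 drops to a single bond. C4-C6 drops to a single bond, C7-C2 drops to a single bond, and C6-C7 rises to a double bond.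

The saddle point of this step is endo, and its reacting atoms form a ring of six atoms. It was located, with the minima on both sides, at B3LYP-D3(BJ)/def2-SVP in the gas phase; every other level is a single point on those geometries. What does each other level do to the barrier, and what does each give for the reaction energy? Energies are given in electronic energy at B3LYP-D3(BJ)/def2-SVP in the gas phase and a barrier is counted from the separated molecules, unless something else is named.

Begin with the same basis set, where going from B3LYP-D3(BJ)/def2-SVP to B3LYP/def2-SVP//B3LYP-D3(BJ)/def2-SVP, in electronic energy in the gas phase, raises the barrier, counted from the separated molecules, by 11.2 kcal/mol. For a change of basis set alone, going from B3LYP-D3(BJ)/def2-SVP to B3LYP-D3(BJ)/6-31G(d)//B3LYP-D3(BJ)/def2-SVP, in electronic energy in the gas phase, moves the barrier, counted from the separated molecules, by 0.8 kcal/mol: the two values count as about the same. Another functional and another basis set come in the next level, and going from B3LYP-D3(BJ)/def2-SVP to M06-2X/def2-TZVP//B3LYP-D3(BJ)/def2-SVP, in electronic energy in the gas phase, raises the barrier, counted from the separated molecules, by 6.1 kcal/mol. With a further functional on the first basis set, going from B3LYP-D3(BJ)/def2-SVP to ωB97X-D/def2-SVP//B3LYP-D3(BJ)/def2-SVP, in electronic energy in the gas phase, raises the barrier, counted from the separated molecules, by 3.0 kcal/mol.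

That leaves the barriers themselves, starting from the level of the geometries. Level after level on the same structures (the saddle point and the minima on both sides, from B3LYP-D3(BJ)/def2-SVP), the barrier in electronic energy above the separated molecules in the gas phase reads 14.8 kcal/mol at B3LYP-D3(BJ)/def2-SVP, 26.0 kcal/mol at B3LYP/def2-SVP, 14.0 kcal/mol at B3LYP-D3(BJ)/6-31G(d), 20.9 kcal/mol at M06-2X/def2-TZVP and 17.8 kcal/mol at ωB97X-D/def2-SVP.

What separates the two sides of the step, the starting molecules and the product? The step comes out with a reaction energy of -28.2 kcal/mol at B3LYP-D3(BJ)/def2-SVP in the gas phase, in electronic energy, between the separate, relaxed molecules of the two sides. Beside it stands a reaction energy of -21.4 kcal/mol at B3LYP/def2-SVP//B3LYP-D3(BJ)/def2-SVP in the gas phase, in electronic energy, between the separate, relaxed molecules of the two sides. Then comes a reaction energy of -28.7 kcal/mol at B3LYP-D3(BJ)/6-31G(d)//B3LYP-D3(BJ)/def2-SVP in the gas phase, in electronic energy, between the separate, relaxed molecules of the two sides. The calculation continues with a reaction energy of -30.4 kcal/mol at M06-2X/def2-TZVP//B3LYP-D3(BJ)/def2-SVP in the gas phase, in electronic energy, between the separate, relaxed molecules of the two sides. Closing the series is a reaction energy of -34.1 kcal/mol at ωB97X-D/def2-SVP//B3LYP-D3(BJ)/def2-SVP in the gas phase, in electronic energy, between the separate, relaxed molecules of the two sides.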